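Which bonds change, and between which named atoms, in the step `Clc1ccc[n:8]c1.C[C:3](=[O:2])[O:6][OH:7]>>Clc1ccc[n+:8]([O-:7])c1.C[C:3]([OH:2])=[O:6]`?

The step drawn here, read from left to right, is an oxidation of a pyridine at nitrogen to its N-oxide by a peracid.

N8 is the ring nitrogen of the pyridine: its two neighbours are ring carbons that each carry one hydrogen, and the chlorine stands on the ring carbon meta to N8. In the peracid, C3 carries a methyl group, a double bond to O2 and a single bond to O6; O6 is bonded to O7, and O7 ends the chain with H7.

The answer starts at N8, where the new bond N8-O7 forms, while O7-O6 breaks. H7 passes from O7 to O2: O7-H7 breaks and H7-O2 forms. C3-O2 drops to a single bond, and O6-C3 rises to a double bond. In the N-oxide, N8 carries a formal positive charge and O7, bonded to N8 alone, a formal negative charge. The second product is acetic acid, in which C3 bears the methyl group, the hydroxyl oxygen O2 and the doubly bonded O6.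

All barriers rest on electronic energies from B3LYP-D3(BJ)/def2-SVP; each barrier stands above the separated molecules; every structure stays as optimised in the gas phase; a solvent model changes the energy alone. In a conductor-like polarizable continuum model of acetonitrile this step's barrier is 9.1 kcal/mol; in the SMD (solvation model based on density) continuum model of acetonitrile it is 10.5 kcal/mol; the shift with the change of model is +1.4 kcal/mol. Among the steps counted for the class, 55 in all, this change of model moves the barrier by +1.4 kcal/mol in the median; +0.9 kcal/mol to +1.7 kcal/mol covers eight of ten steps; this step is one of the counted; it lies within that span. For a further step that belongs to this class, to get the barrier in the SMD model of acetonitrile, add 1.4 kcal/mol to the one in the conductor-like model of acetonitrile; the margin that goes with the estimate is 0.5 kcal/mol, the farthest that the span runs from its median; such a margin leaves each model's own error aside. For the step at hand, 9.1 kcal/mol plus 1.4 kcal/mol gives 10.5 kcal/mol, the very value computed in the SMD model of acetonitrile, to the tenth; without the 1.4 kcal/mol of the rule the gap is 1.4 kcal/mol.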